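`[CH2:2]=[N+:7]=[N-:8].CC[C:6](C)=[S:3]`

Which bonds have to be made and broken between C2, S3, C6 and N8? Read them off the drawing: `[CH2:2]=[N+:7]=[N-:8].CC[C:6](C)=[S:3]>>CC[C@@:6]1(C)[N:8]=[N:7][CH2:2][S:3]1`. As drawn, from left to right, this step is a 1,3-dipolar cycloaddition of a diazo compound to a thiocarbonyl group.

Two bonds form, as you can see: C2-S3 and N8-C6. And what is gone? No bond breaks outright, but C2-N7 drops to a single bond, and S3-C6 drops to a single bond. What do you have on the left? Two molecules. One is diazomethane, a chain of C2, N7 and N8, with the plus charge on N7 and the minus charge on N8. The other is a thiocarbonyl compound, with C6 double-bonded to S3. On the right you have one neutral molecule, a five-membered ring running C6, N8, N7, C2, S3, with a double bond between N7 and N8. What sits at the reacting atoms? C2 carries two hydrogens; C6 carries a methyl and an ethyl group, and in the ring it is a stereocentre.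

The geometries come from B3LYP-D3(BJ)/def2-SVP and stay the same at both levels; the energies are electronic, in the gas phase; reaction energies are differences between the separate, relaxed molecules of the two sides. This step's reaction energy reads -24.1 kcal/mol at B3LYP/def2-SVP and -30.8 kcal/mol at B3LYP-D3(BJ)/def2-SVP; that is a shift of -6.7 kcal/mol. Within the class, over 71 counted steps, the shift has a median of -8.1 kcal/mol, eight of ten from -9.5 kcal/mol to -6.2 kcal/mol; among those counted, this step lies inside that span. For a further step of this class, the reaction energy at B3LYP-D3(BJ)/def2-SVP is estimated as the one at B3LYP/def2-SVP less 8.1 kcal/mol, allowing 1.9 kcal/mol (how far that span reaches from its median); it is the shift's spread that the margin measures: how near either level comes to the true value is another matter. On this step: -24.1 kcal/mol less 8.1 kcal/mol gives -32.2 kcal/mol; at B3LYP-D3(BJ)/def2-SVP the calculation gives -30.8 kcal/mol, a gap of 1.4 kcal/mol, inside the margin.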